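In the step `O=[N+]([O-])c1ccc(-c2ccc[c:8]([C:9](=O)[N:7]=[N+:1]=[N-:2])c2)cc1>>[N:2]#[N:1].O=[N+]([O-])c1ccc(-c2ccc[c:8]([N:7]=[C:9]=O)c2)cc1`, how far have the changing bonds come at the saddle point, and where does that place this step among its like?

C8-N7 forms. C8-C9 breaks, and N7-N1 breaks. As drawn, from left to right, this step is a Curtius rearrangement.

The reactant `[N-:2]=[N+:1]=[N:7][C:9](=O)[c:8]1cccc(-c2ccc([N+](=O)[O-])cc2)c1` is an acyl azide. Its carbonyl carbon C9 has three neighbours: the carbonyl oxygen, the ring carbon C8 and the azide nitrogen N7. The azide chain runs from N7 through N1 to N2, with a formal positive charge on N1 and a formal negative charge on N2. C8 stands in a benzene ring, and its two ring neighbours each carry a hydrogen, so no group sits directly beside C8 in that ring. The one other substituent of this ring is a second benzene ring, attached meta to C8. That second ring bears a nitro group para to the bond between the two rings. The nitro group and the bond between the rings stay as drawn on both sides of the reaction.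

The products are dinitrogen, `[N:2]#[N:1]`, made up of N1 and N2, and the aryl isocyanate `O=[C:9]=[N:7][c:8]1cccc(-c2ccc([N+](=O)[O-])cc2)c1`. Reading across the arrow atom by atom, C8 changes its partner from C9 to N7: C8-C9 breaks and C8-N7 forms. N7 parts from N1 as N7-N1 breaks, so this nitrogen exchanges one neighbour, N1, for another, C8, and stays bonded to C9. C9-N7 rises to a double bond, and C9 keeps its oxygen, which gives the chain of N7, C9 and the oxygen in the isocyanate. N1-N2 rises to a triple bond, and the formal charges of the azide chain are gone in the dinitrogen. The aryl group thus sits on carbon C9 in the reactant and on nitrogen N7 in the product, and all of these changes belong to the same step.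

How far a bond has come means the share that it has made of its change in Wiberg bond order between the path's two ends; energies are electronic, at B3LYP-D3(BJ)/def2-SVP, in the gas phase, counted from the minimum at the reactant end of the path. The barrier comes to 41.0 kcal/mol, the reaction energy to -46.3 kcal/mol. The saddle point in numbers: C8-N7 2.12 Å (bond order 0.18), C8-C9 1.56 Å (bond order 0.80) and N7-N1 1.78 Å (bond order 0.50). 34%: so far, on the mean, the three forming and breaking bonds have come at the saddle point; over 223 steps of the class, computed alike, the median is 34%, and the middle eight tenths run from 33% to 36%: this step lies at that median. These steps split at their median reaction energy, -47.6 kcal/mol: the more downhill half has its saddle points at a median of 34%, the other half at 34%: within a point of each other: in this class the two halves do not part; this step is of the less downhill half. Beside two other classes computed alike, from the most downhill on, each with its median reaction energy and the median of how far the bonds have come at its saddle points: this step's own class, 223 steps: -47.6 kcal/mol, 34%; 498 steps of the kind a 1,3-dipolar cycloaddition of a sulfine (a thiocarbonyl oxide) to an alkene: -32.0 kcal/mol, 37%; 51 steps of the kind a ring opening of an aziridine to an azomethine ylide: -1.2 kcal/mol, 58%. Eight of ten or more of the steps of this step's class keep within 2 points of its median; allow for as much on a next step of the class. With the geometries unchanged, a better level, ωB97M-V/def2-TZVP, gives this step a barrier of 31.7 kcal/mol and a reaction energy of -54.6 kcal/mol. At ωB97M-V/def2-TZVP the median reaction energy for this step's class would be about -56 kcal/mol in place of -47.6 kcal/mol. At ωB97M-V/def2-TZVP the median reaction energy for the 1,3-dipolar cycloaddition of a sulfine to an alkene would be about -28 kcal/mol in place of -32.0 kcal/mol. At ωB97M-V/def2-TZVP the median reaction energy for the ring opening of an aziridine to an azomethine ylide would be about +7 kcal/mol in place of -1.2 kcal/mol, so over half of the steps counted for it are uphill, not downhill.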